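In `C[C:6](Br)=[CH2:2].Clc1ccc([C:9](=[O:8])[O:4][OH:7])cc1>>C[C@:6]1(Br)[CH2:2][O:7]1.Clc1ccc([C:9]([OH:8])=[O:4])cc1`, C6 carries a bromine and a methyl group, and C2 is a bare methylene end of the same double bond. On the other partner, O7 is the outer oxygen of the peroxy chain: it holds H7 and is joined through O4 to C9, which also bears the doubly bonded O8 and a benzene ring with a chlorine at the para position. The step drawn here, read from left to right, is an epoxidation of an alkene by a peracid (the Prilezhaev reaction).

Reading the two sides against each other, C2-O7 and C6-O7 form, O7-O4 and O7-H7 break, and H7-O8 forms. In the drawn product O7 bridges C2 and C6, so a ring of three atoms closes, and C2-C6 drops to a single bond. C6 keeps its bromine and its methyl group. On the acid side, O4-C9 rises to a double bond and C9-O8 drops to a single bond, and the former H7 now stands on O8.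

The saddle point of this step and the minima on both sides were optimised at B3LYP-D3(BJ)/def2-SVP; every other level named below is a single point on those geometries. How high does this saddle point stand at the level of the geometry? And what do other levels give for the same structures? What follows is electronic energy at B3LYP-D3(BJ)/def2-SVP in the gas phase, with each barrier counted from the separated molecules, wherever nothing else is named. In the calculation, the step has a 13.9 kcal/mol barrier in electronic energy above the separated molecules at B3LYP-D3(BJ)/def2-SVP in the gas phase. A first single point on these structures comes to a 12.5 kcal/mol barrier in electronic energy above the separated molecules at B3LYP-D3(BJ)/6-31G(d)//B3LYP-D3(BJ)/def2-SVP in the gas phase. A second single point comes to a 28.8 kcal/mol barrier in electronic energy above the separated molecules at M06-2X/def2-TZVP//B3LYP-D3(BJ)/def2-SVP in the gas phase.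

The balance between the two drawn sides is open in the same way. What is it at each level? The optimised minima yield a -49.3 kcal/mol reaction energy in electronic energy between the separate, relaxed molecules of the two sides at B3LYP-D3(BJ)/def2-SVP in the gas phase. The two single points yield a -48.1 kcal/mol reaction energy in electronic energy between the separate, relaxed molecules of the two sides at B3LYP-D3(BJ)/6-31G(d)//B3LYP-D3(BJ)/def2-SVP in the gas phase and a -53.7 kcal/mol reaction energy in electronic energy between the separate, relaxed molecules of the two sides at M06-2X/def2-TZVP//B3LYP-D3(BJ)/def2-SVP in the gas phase.

There remains the barrier alone, taken level by level against the one that supplied the geometries. How far does each single point stand from that reference? Set against B3LYP-D3(BJ)/def2-SVP, B3LYP-D3(BJ)/6-31G(d)//B3LYP-D3(BJ)/def2-SVP lowers the barrier, counted from the separated molecules, by 1.4 kcal/mol; both barriers are in electronic energy in the gas phase. For the second single point, set against B3LYP-D3(BJ)/def2-SVP, M06-2X/def2-TZVP//B3LYP-D3(BJ)/def2-SVP raises the barrier, counted from the separated molecules, by 14.9 kcal/mol; both barriers are in electronic energy in the gas phase. Outside that comparison, ωB97M-V/def2-TZVP, which benchmarks usually find more accurate, gives this step a barrier of 25.1 kcal/mol on the same geometries.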